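The forecaster had before it the two drawn structures, the list of bonds that change, and the question. It had no geometry of the saddle point and no energy. The reactant is `[H]/N=C/[C:7](N)([C:2]#C)[C-:6]=[NH2+:9]` and the product is `[H]/N=C/[C:7](N)=[C:6](/[C:2]#C)[NH2:9]`.

What do the drawings alone say? In the reactant C7 is a tetrahedral carbon that carries an amino group, an imine arm, the ethynyl group through C2, and C6. C6 bears a formal negative charge and is drawn with a double bond to N9, which bears the formal positive charge. In the product the ethynyl group stands on C6, N9 is a plain amino nitrogen, and both formal charges are gone. C6-C2 forms and C7-C2 breaks. C6-N9 drops to a single bond and C6-C7 rises to a double bond. The three reacting carbons C2, C6 and C7 make up a ring of three atoms at the transition state.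

How did the forecast get from there to its guesses? The forecaster pictured the ethynyl carbon bridging its old and its new partner on the way across. It reasoned that a charge-separated reactant should lie high above a neutral conjugated product. The forecaster argued that such a driving force would pull the transition state toward the reactant side. The old bond was therefore expected to be stretched only somewhat, and the new bond was expected to be still long. The forecaster thought the linear ethynyl carbon should migrate readily, and it reasoned that discharging the positive nitrogen would ease the shift. The barrier was accordingly expected to be moderate for a rearrangement that breaks a carbon-carbon bond.

Where does the migrating carbon stand at the saddle point? For the new bond the calculation gives C6-C2 at 1.69 Å at the transition state, against C6-C2 at 1.43 Å at the product end of the path. On this length: the blind forecast of 2.05 Å for C6-C2 at the transition state is 0.36 Å longer than the calculated value.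

What of the old bond? The calculation places C7-C2 at 1.48 Å at the reactant end of the path, and at the saddle point it finds C7-C2 at 1.61 Å at the transition state. On this length: the forecast of 1.68 Å for C7-C2 is 0.07 Å longer than the calculated value and counts as a hit. The motion across the saddle point carries a single imaginary frequency of 521i cm-1, and of the stretching of the two forming and breaking bonds in the imaginary mode, C6-C2 makes up 79%.

How far have the bonds come by then? A word on the measures: the charges are IAO charges and the bond orders are of Wiberg's kind, in the IAO basis, at B3LYP-D3(BJ)/def2-SVP. The calculation finds a C6-C2 bond order of 0.60 at the transition state and a C7-C2 bond order of 0.69. In terms of progress, C6-C2 stands at 51% of its change in bond order, and C7-C2 stands at 32% of its change in bond order. The two bonds that only change their order show a C6-N9 bond order of 1.33 and a C6-C7 bond order of 1.08. As for the course of the change, along the path the bonds change in one stage. For the pair of bonds to C2, on average the two forming and breaking bonds stand at 42% of their change in bond order at the transition state. On the place of the saddle point along the path: the blind forecast that the transition state would be early does not hold: the transition state is central.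

What does the shift release, and how high is the climb? On the convention for the energies: what follows is electronic energy at ωB97M-V/def2-TZVP on geometries from B3LYP-D3(BJ)/def2-SVP in the gas phase wherever nothing else is named, with each barrier counted from the minimum at the reactant end of the path. Between its two ends the calculation gives the step a -41.3 kcal/mol reaction energy in electronic energy between the minima at the two ends of the path at ωB97M-V/def2-TZVP//B3LYP-D3(BJ)/def2-SVP in the gas phase. The climb has been evaluated with three functionals on one set of geometries. The first gives a barrier in electronic energy above the minimum at the reactant end of the path at B3LYP-D3(BJ)/def2-SVP in the gas phase that comes to 24.2 kcal/mol. The second gives a barrier in electronic energy above the minimum at the reactant end of the path at M06-2X/def2-TZVP//B3LYP-D3(BJ)/def2-SVP in the gas phase that comes to 27.8 kcal/mol. The third gives a barrier in electronic energy above the minimum at the reactant end of the path at ωB97M-V/def2-TZVP//B3LYP-D3(BJ)/def2-SVP in the gas phase that comes to 30.5 kcal/mol. On the barrier: the blind forecast of 20.0 kcal/mol for the barrier in electronic energy above the minimum at the reactant end of the path at ωB97M-V/def2-TZVP//B3LYP-D3(BJ)/def2-SVP in the gas phase lies 10.5 kcal/mol under the calculated value.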